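Start with the bonds you have to make and break, and read them off the step as drawn: `C[NH:6][CH:7](C)[CH:5]=O>>C/[N:6]=[CH:7]/C.O=[CH2:5]`. What do you see? C5-H6 forms. N6-H6 breaks, and C7-C5 breaks as well. That is one bond made and two broken, while C7-N6 rises to a double bond. So H6 leaves N6 and ends up on C5, and you can follow each atom through the drawing. C5 keeps its oxygen and departs in `C=O`. N6 and C7 keep their methyl groups and stay joined in `C/C=N/C`. One molecule goes in, and two come out.

Where does this happen? At the saddle point, H6, N6, C7 and C5 form a ring of four atoms. That saddle point and the minima on both sides were optimised at B3LYP-D3(BJ)/def2-SVP in gas phase. Three further levels, B3LYP/def2-SVP, M06-2X/def2-TZVP and ωB97M-V/def2-TZVP, are single points on those geometries. Now you have two open questions. How high is the barrier at each level? And how many kilocalories separate one level from another?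

You need one convention before any energy appears: unless something else is named, an energy here is an electronic energy at B3LYP-D3(BJ)/def2-SVP in the gas phase, and a barrier is counted from the minimum at the reactant end of the path.

Take the shifts before the barriers, and begin with the dispersion term. In the calculation, at B3LYP-D3(BJ)/def2-SVP, in electronic energy, the D3(BJ) dispersion term moves the barrier, counted from the minimum at the reactant end of the path, by 0.2 kcal/mol, which counts as about the same. What about the two remaining levels? Here is the next one: going from B3LYP-D3(BJ)/def2-SVP to M06-2X/def2-TZVP//B3LYP-D3(BJ)/def2-SVP, in electronic energy in the gas phase, raises the barrier, counted from the minimum at the reactant end of the path, by 5.7 kcal/mol. Then comes the last of them: going from B3LYP-D3(BJ)/def2-SVP to ωB97M-V/def2-TZVP//B3LYP-D3(BJ)/def2-SVP, in electronic energy in the gas phase, raises the barrier, counted from the minimum at the reactant end of the path, by 4.7 kcal/mol.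

Now you can ask for the barriers themselves, level by level. On the geometries optimised at B3LYP-D3(BJ)/def2-SVP, the saddle point's and those of the minima on both sides, the barrier in electronic energy above the minimum at the reactant end of the path in the gas phase comes to 77.8 kcal/mol at B3LYP-D3(BJ)/def2-SVP, 78.0 kcal/mol at B3LYP/def2-SVP, 83.5 kcal/mol at M06-2X/def2-TZVP and 82.6 kcal/mol at ωB97M-V/def2-TZVP.

What about the far end of the path? Keep your eye on the two minima, and take the levels in the same order as before. The calculation has a reaction energy of 16.8 kcal/mol in electronic energy between the minima at the two ends of the path at B3LYP-D3(BJ)/def2-SVP in the gas phase. Beside it stands a reaction energy of 15.3 kcal/mol in electronic energy between the minima at the two ends of the path at B3LYP/def2-SVP//B3LYP-D3(BJ)/def2-SVP in the gas phase. Next you find a reaction energy of 18.0 kcal/mol in electronic energy between the minima at the two ends of the path at M06-2X/def2-TZVP//B3LYP-D3(BJ)/def2-SVP in the gas phase. The last entry is a reaction energy of 17.9 kcal/mol in electronic energy between the minima at the two ends of the path at ωB97M-V/def2-TZVP//B3LYP-D3(BJ)/def2-SVP in the gas phase.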